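`COC[C:4](=[CH2:5])[CH2:7][O:2][C:8](SC)=[S:6]>>COC[C:4]([CH2:5][S:6][C:8](SC)=[O:2])=[CH2:7]`

`CO[C:4](=[CH2:5])[CH2:7][O:2][C:8](SC)=[S:6]>>CO[C:4]([CH2:5][S:6][C:8](SC)=[O:2])=[CH2:7]`

The two reactions drawn here belong to one class: read from left to right, each is a [3,3] rearrangement of an O-allylic thiono compound to the S-allylic thiolo compound, drawn as one step.

The single change between the two structures is the group on C4: the methoxymethyl member carries a methoxymethyl group there, joined to C4 through its methylene carbon, and the methoxy member carries a methoxy group, joined to C4 through its oxygen. The rest of the two molecules is identical. In each reactant, the terminal methylene carbon C5 is doubly bonded to C4, C4 is joined to the methylene carbon C7, C7 to O2, and O2 to C8, which bears the thiocarbonyl sulfur S6 and a methylsulfanyl group. In both reactions S6-C5 forms and O2-C7 breaks. C8-O2 rises to a double bond and S6-C8 drops to a single bond, while C4-C5 drops to a single bond and C7-C4 rises to a double bond. The varied group therefore sits on a reacting atom, though neither of the bonds that form and break ends at C4; it stands next to C5 and C7, the two carbons that do carry those bonds. In each product, C8 bears the carbonyl oxygen O2, the methylsulfanyl group and S6, and S6 links C8 to C5.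

Both kinds of energy are computed on one set of geometries, optimised at B3LYP-D3(BJ)/def2-SVP, with the harmonic frequencies from there; which barrier is the lower is said only for gaps over 1.0 kcal/mol; both members' barriers are counted from the reactant at its lowest located minimum; every barrier below is computed at B3LYP-D3(BJ)/def2-SVP in the gas phase; a free energy here means 298.15 K and an ideal gas at 1 atm for every molecule. The members are compared by their boat transition states, and the chair ones are left out. For the methoxymethyl member the barrier in electronic energy is 26.7 kcal/mol, for the methoxy member it is 26.3 kcal/mol, a gap of 0.4 kcal/mol: too close to call. The methoxymethyl member's barrier stands at 24.3 kcal/mol and the methoxy member's at 25.7 kcal/mol in free energy: the methoxymethyl member has the lower barrier, by 1.4 kcal/mol. The barriers move by -2.4 kcal/mol for the methoxymethyl member and by -0.6 kcal/mol for the methoxy member between electronic energy and free energy: the gap (the methoxy member's barrier less the methoxymethyl member's) goes from -0.4 kcal/mol to +1.4 kcal/mol and so moves by 1.8 kcal/mol. Among 143 counted pairs that 121 reactions of the class form, the median size of a barrier's move is 0.8 kcal/mol, that of a gap's move 0.5 kcal/mol; 1.1 kcal/mol or less is the move of eight gaps in ten; the order that is called in electronic energy, in 79 pairs, stands in free energy in 61, is turned round in none and is too close to call in 18; this pair is one of those counted. For a further pair of this class, what the gap is in electronic energy serves as the estimate in free energy, and eight of ten stay within 1.1 kcal/mol of that; the barriers themselves move somewhat further: 0.8 kcal/mol in the median against 0.5 kcal/mol, less than twice as far; what is counted is what the change of the kind of energy does to a pair's gap, not the error of the harmonic treatment. For this pair the gap's move is 1.8 kcal/mol: beyond the 1.1 kcal/mol that covers eight cases of ten; too close to call in electronic energy, the pair's order is called in free energy: the methoxymethyl member has the lower barrier.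

How often such an estimate holds was counted on some computed cases of the class; for further cases it may hold less often.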